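`C1CC1[N+:5](=[CH2:3])[O-:4].CC[C:1]#[CH:9]>>CC[C:1]1=[CH:9][O:4][N:5](C2CC2)[CH2:3]1`

`c1ccc([N+:5](=[CH2:3])[O-:4])cc1.CC[C:1]#[CH:9]>>CC[C:1]1=[CH:9][O:4][N:5](c2ccccc2)[CH2:3]1`

As drawn, from left to right, either reaction is a 1,3-dipolar cycloaddition of a nitrone to an alkyne.

The single change between the two structures is the group on N5: the cyclopropyl member carries a cyclopropyl ring there, and the phenyl member carries a phenyl ring. All other atoms are common to both reactions. In each nitrone, the methylene carbon C3 is double-bonded to N5, which bears a formal positive charge, and O4 is singly bonded to N5 and bears a formal negative charge. The partner in both members is the same terminal alkyne: C9 carries a hydrogen, C1 carries an ethyl group, and a triple bond joins the two atoms. Two bonds form, C3-C1 and O4-C9, and no bond breaks outright. C3-N5 drops to a single bond, and C1-C9 drops to a double bond. The varied group sits directly on N5, an atom that gains no new bond and stands next to C3 and O4, which each gain one. Each product is a five-membered ring of O4, N5, C3, C1 and C9, with the varied group on N5, the ethyl group on C1 and a double bond between C1 and C9.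

The energies at both levels rest on the geometries optimised at B3LYP-D3(BJ)/def2-SVP; a barrier means, for both members, the height above the separated molecules; every barrier below is an electronic energy in the gas phase; two barriers that lie 1.0 kcal/mol or less apart count as too close to call. At B3LYP-D3(BJ)/def2-SVP, the cyclopropyl member has a barrier of 11.1 kcal/mol and the phenyl member one of 6.9 kcal/mol; between the two lies a gap of 4.2 kcal/mol, the phenyl member being the lower. At B3LYP-D3(BJ)/def2-TZVP one finds a barrier of 15.3 kcal/mol for the cyclopropyl member and of 11.1 kcal/mol for the phenyl member, a gap of 4.2 kcal/mol with the phenyl member as the lower. The cyclopropyl member's barrier moves by +4.2 kcal/mol from B3LYP-D3(BJ)/def2-SVP to B3LYP-D3(BJ)/def2-TZVP, the phenyl member's by +4.2 kcal/mol: taken as the phenyl member's barrier less the cyclopropyl member's, the gap is -4.2 kcal/mol before the change and after, the same to the tenth. Across 438 counted pairs of 420 reactions in this class, 4.9 kcal/mol is the median size of a barrier's move and 0.4 kcal/mol that of a gap's; eight of ten gaps move by 0.8 kcal/mol or less; of the 285 pairs with a called gap at B3LYP-D3(BJ)/def2-SVP the order is the same at B3LYP-D3(BJ)/def2-TZVP for 253, the other way round for none and too close to call for 32; this pair is one of those counted. Where a further pair of the class comes in, the gap at B3LYP-D3(BJ)/def2-TZVP is usually found within 0.8 kcal/mol of the gap at B3LYP-D3(BJ)/def2-SVP; a barrier by itself moves by 4.9 kcal/mol in the median, at least twice as far as a gap (0.4 kcal/mol); these numbers are on the change of level alone, not on how true either level is. Here the gap moves by 0.0 kcal/mol, which is within the allowance of 0.8 kcal/mol; the order of the two holds, with the phenyl member the lower at B3LYP-D3(BJ)/def2-SVP as at B3LYP-D3(BJ)/def2-TZVP.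

How often such an estimate holds was counted on some computed cases of the class; for further cases it may hold less often.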